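Student: How do these two molecules close a ring in a single step, and how high is the hill they have to cross?

Begin with the drawn structures, because they already tell you what has to happen. To fix the names, partner A is `C[C:9](C)=[NH+:6][O-:5]`, which bears O5, N6 and C9, and partner B is `[CH:3]#[C:7]C`, which bears C3 and C7. In partner A, C9 carries two methyl groups and is double-bonded to N6, which bears a hydrogen and a formal positive charge. O5 hangs on N6 with a formal negative charge. In partner B, C7 carries a methyl group and C3 carries only a hydrogen. The product is a five-membered ring, `C[C:7]1=[CH:3][C:9](C)(C)[NH:6][O:5]1`. To reach it, C9-C3 forms and C7-O5 forms. C9-N6 drops to a single bond, and C3-C7 drops to a double bond. Both formal charges are gone in the product.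

What would one say with nothing but these drawings? The forecaster reasoned that the oxygen end is the main nucleophilic site of the three-atom unit. It reasoned that the two methyl groups at C9 would make the carbon-carbon bond the longer one at the saddle point. The carbon-oxygen bond was expected to be further along, even allowing for its shorter final length. The forecaster judged that a plain alkyne with one methyl group should leave a middling climb above the complex.

Now to the saddle point itself, where the reacting atoms make a ring of five. The optimised structure has 2.20 Å for C9-C3 and 2.15 Å for C7-O5 at the transition state. On the carbon-carbon distance, the forecast of 2.26 Å for C9-C3 was 0.06 Å too long, which counts as a hit. The forecast of 2.06 Å for C7-O5 was 0.09 Å too short, which counts as a hit.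

Lengths of two different kinds of bond are awkward to set side by side, and bond orders help here. A word on definitions: bond orders are Wiberg bond orders in the IAO basis and charges are IAO charges, at B3LYP-D3(BJ)/def2-SVP. With that in hand, the bond order of C9-C3 at the transition state, 0.32, and that of C7-O5, 0.29, are about the same. Concerning progress, the blind forecast that C7-O5 would be further along than C9-C3 at the transition state stays open: the calculation does not settle it. Averaged over both, the two forming bonds have made 30% of their change in bond order on average at the transition state. Where along the path does that place the saddle point? This is an early transition state.

Only now the energies, and their convention: the level is ωB97M-V/def2-TZVP//B3LYP-D3(BJ)/def2-SVP in the gas phase and the energies are given in electronic energy, unless something else is named; a barrier is counted from the complex of the two partners. The climb comes out as a barrier of 20.0 kcal/mol in electronic energy above the complex of the two partners at ωB97M-V/def2-TZVP//B3LYP-D3(BJ)/def2-SVP in the gas phase. As for that height, the blind forecast of 19.0 kcal/mol for the barrier in electronic energy above the complex of the two partners at ωB97M-V/def2-TZVP//B3LYP-D3(BJ)/def2-SVP in the gas phase was 1.0 kcal/mol too low, which counts as a hit. How does the value depend on the functional? Keeping the structures of the saddle point and of the minima on both sides as B3LYP-D3(BJ)/def2-SVP gave them, the barrier in electronic energy above the complex of the two partners in the gas phase is 18.0 kcal/mol at B3LYP-D3(BJ)/def2-SVP, 21.4 kcal/mol at M06-2X/def2-TZVP and 20.0 kcal/mol at ωB97M-V/def2-TZVP. And where does the step end? Ring closure comes with a -45.8 kcal/mol reaction energy in electronic energy between the minima at the two ends of the path at ωB97M-V/def2-TZVP//B3LYP-D3(BJ)/def2-SVP in the gas phase.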